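Start with what sits at the reacting atoms in `C[CH:4]=[CH2:5].C[CH2:7][CH:9](CO)[OH:8]>>OC[CH:9]=[O:8].C[CH:4]([CH3:5])[CH2:7]C`: C4 of the alkene carries a methyl group, C5 is its methylene end, C7 of the diol carries a methyl group, and C9 carries a hydroxymethyl group beside its hydroxyl oxygen O8.

A carbon-carbon bond forms, a carbon-hydrogen bond forms, a carbon-carbon bond breaks, a hydrogen-oxygen bond breaks, a carbon-oxygen single bond becomes a double bond and a carbon-carbon double bond becomes a single bond: this pattern the step shares with the other members of its class, steps that start from two molecules, all from a public data set, all recomputed at one level. In the steps of one class the same bonds change and the same ones share an atom; the members have at most 10 non-hydrogen atoms.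

What are the two molecules? The alkene is propene, and its partner is a diol with a chain of four carbons, its hydroxyl groups on neighbouring carbons, one of them on C9 through O8.

Which bonds change, and between which atoms? On the diol side, H8-O8 breaks and C7-C9 breaks. Between the two molecules, C5-H8 forms and C4-C7 forms. C9-O8 rises to a double bond, and C4-C5 drops to a single bond. At the saddle point the reacting atoms form a ring of six atoms, in the order C4, C5, H8, O8, C9, C7.

What comes out? Two molecules: glycolaldehyde, in which C9 is now an aldehyde carbon, and isopentane, in which C4 bears a new ethyl group through C7 and C5 is a methyl group that holds the former H8.

B3LYP-D3(BJ)/def2-SVP, gas phase, for energies, geometries and harmonic frequencies alike; in this class two molecules meet at the saddle point, and both barriers count from the separated molecules. Vibrations keep half a quantum each even at absolute zero: the zero-point energy; its change on the way to the saddle point goes into the barrier. In electronic energy the barrier is 78.2 kcal/mol, with zero-point energy 75.0 kcal/mol: this step's correction comes to -3.2 kcal/mol. Over 67 counted steps of the class: a median correction of -2.2 kcal/mol, -3.3 kcal/mol to -1.3 kcal/mol for four in five; this step's correction lies inside that range. The rule to carry over: electronic barrier less 2.2 kcal/mol gives the barrier with zero-point energy, within 1.1 kcal/mol for at least four in five counted steps. 78.2 kcal/mol less 2.2 kcal/mol leaves 76.0 kcal/mol; computed: 75.0 kcal/mol; the gap, 1.0 kcal/mol, lies inside the margin. On the same geometries the more reliable ωB97M-V/def2-TZVP gives this step an electronic barrier of 90.1 kcal/mol.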